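Look at `C=C1O[C:1]1([OH:5])[CH:2]=[CH2:3]>>C=C1O/[C:1]1=[CH:2]/[CH2:3][OH:5]` and read off what sits at the reacting atoms: C1 bears the hydroxyl group with O5, and right next to it stands a vinyl group, C2 and C3. In this step, as in every member of its class, a carbon-oxygen bond forms, a carbon-oxygen bond breaks, a carbon-carbon single bond becomes a double bond and a carbon-carbon double bond becomes a single bond; the members are steps that start from one molecule, all from two public data sets and recomputed here. The sorting looks at the changing bonds and at which of them share an atom, at nothing beyond in the molecule; the members hold up to 10 non-hydrogen atoms. What is the reactant, then? It has a ring of three atoms: C1, one oxygen, and a carbon that carries a methylene end through a double bond. C1 has no hydrogen, and its four neighbours are that ring oxygen, that ring carbon, O5 and C2. C2 bears one hydrogen, and C3 is the terminal methylene of the vinyl group. Where does the hydroxyl group end up? It passes from C1 to C3, over the three-carbon chain: C1-O5 breaks and C3-O5 forms in the same step. And the double bond? C3-C2 drops to a single bond, and C1-C2 rises to a double bond. At the saddle point, C1, C2, C3 and O5 form a ring of four atoms. What is new in the product? Both ring carbons now carry an exocyclic double bond, and C3 is the methylene carbon of a primary alcohol. Both barriers are electronic energies in the gas phase, counted from the minimum at the reactant end of the path, on geometries from B3LYP-D3(BJ)/def2-SVP. -4.3 kcal/mol: by so much this step's barrier moves from M06-2X/def2-TZVP, 87.6 kcal/mol, to ωB97M-V/def2-TZVP, 83.3 kcal/mol. The class's own record, 302 steps computed alike: a median move of -3.6 kcal/mol, eight of ten from -4.7 kcal/mol to -2.9 kcal/mol: this step lies inside that span. To estimate the barrier at ωB97M-V/def2-TZVP of a next step computed alike, take its barrier at M06-2X/def2-TZVP, add the median of the class and keep 1.1 kcal/mol as allowance; eight of ten or more of the counted steps lay inside. Left as it stands, this step's 87.6 kcal/mol at M06-2X/def2-TZVP lies 4.3 kcal/mol from its barrier at ωB97M-V/def2-TZVP; once the median is added the distance is 0.7 kcal/mol (the sum: 84.0 kcal/mol): within the allowance. This step is itself among the 302 steps counted.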